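`C[N+:1](=[NH:6])[NH-:2].[CH:8]#[CH:3]`

The ring in which the bonds change has five atoms: N1, N6, C8, C3 and N2. Three of these atoms are the nitrogens of `C[N+:1](=[NH:6])[NH-:2]`, and the other two are the carbons of `[CH:8]#[CH:3]`. The three nitrogens form an open chain with N1 in the middle. N1 carries the formal positive charge and the methyl group, the one carbon substituent on the chain. N1 is double-bonded to N6, which bears one hydrogen, and single-bonded to N2, which bears one hydrogen and the formal negative charge. The methyl group therefore stands next to both reacting chain ends, N6 and N2, and sits on neither of them. The partner is ethyne: C8 and C3 are joined by a triple bond, each carries one hydrogen, and neither carbon has a substituent. The two molecules become joined at both chain ends: N6-C8 forms at one carbon and N2-C3 forms at the other. In the same step, N6-N1 drops to a single bond, and C8-C3 goes from a triple bond to a double bond. The product is `C[N:1]1[NH:6][CH:8]=[CH:3][NH:2]1`, a neutral five-membered ring of three nitrogens and two carbons, with no formal charge left on any atom. Around the ring the atoms run N1, N6, C8, C3, N2 and back to N1. The ring's one double bond lies between C8 and C3. The methyl group remains on N1, which is bonded to neither carbon. N6 and N2 each keep their hydrogen, and C8 and C3 each keep theirs.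

A card of this reaction's class is counted over 36 reactions that we have computed ourselves, each with a path that joins its two ends; each is, as drawn, a 1,3-dipolar cycloaddition of an azimine to an alkyne; all of them pair an azimine with an internal alkyne or ethyne. Energies are electronic energies at ωB97M-V/def2-TZVP//B3LYP-D3(BJ)/def2-SVP in the gas phase; a barrier counts from the separated molecules. On the card the middle eight tenths of the barriers run from 8.0 kcal/mol to 21.5 kcal/mol, around a median of 13.7 kcal/mol. The card's test on itself: each member is left out in turn and given the median of the others; the mean absolute error is 3.5 kcal/mol, and 53% of the estimates lie within two kcal/mol. For this reaction the estimate, the median of the other members, is 13.5 kcal/mol. Computed for this reaction itself, the barrier is 15.1 kcal/mol. Among the card's barriers this one lies inside the span that holds eight of ten. The estimate is 1.6 kcal/mol too low; this miss is smaller than the card's mean error, 3.5 kcal/mol. At the saddle point, for N6-C8 eight of ten of the card's reactions have 2.08 Å to 2.20 Å, the card estimates 2.15 Å, and the calculation gives 2.21 Å; for N2-C3 eight of ten of the card's reactions have 2.12 Å to 2.22 Å, the card estimates 2.19 Å, and the calculation gives 2.06 Å. By how far its bonds have changed, this is an early transition state.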